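`O=C[C:2]1=[CH:8][C:9](=O)[C:3](=[O:1])[O:6]1`

I start with the ring. It has five atoms, four carbons and one oxygen. C2 carries a formyl group and is bonded to the ring oxygen O6. C3 is a carbonyl carbon, with O1 as its oxygen, and it is bonded to O6 and to C9. C9 holds another ring carbonyl. C8 is the ring carbon with a hydrogen, and it is double-bonded to C2.

I write the step out: `O=C[C:2]1=[CH:8][C:9](=O)[C:3](=[O:1])[O:6]1>>O=C[C:2]([CH:8]=[C:9]=O)=[O:6].[C-:3]#[O+:1]`.

As drawn, from left to right, this step is a loss of carbon monoxide from a furan-2,3-dione to an alpha-oxoketene.

Two bonds break, O6-C3 and C3-C9. So C3 leaves the ring with O1 still on it, and C3-O1 becomes the triple bond of carbon monoxide. O6-C2 rises to a double bond. C9-C8 rises to a double bond. C8-C2 drops to a single bond.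

Now my questions. How high is the saddle point of this step? Which number do I mean when I say the barrier? Does that number stay put when I swap the level of theory on fixed structures?

I fix the bookkeeping before any energy: energies are given in electronic energy at ωB97M-V/def2-TZVP//B3LYP-D3(BJ)/def2-SVP in the gas phase, unless something else is named, and a barrier is counted from the reactant at its lowest located minimum. On that footing the step has a barrier of 24.4 kcal/mol in electronic energy above the reactant at its lowest located minimum at ωB97M-V/def2-TZVP//B3LYP-D3(BJ)/def2-SVP in the gas phase.

I take the kinds of energy in turn. With the zero-point term I write down a barrier of 21.8 kcal/mol in electronic energy with zero-point energy above the reactant at its lowest located minimum at ωB97M-V/def2-TZVP//B3LYP-D3(BJ)/def2-SVP in the gas phase. Going from electronic energy to electronic energy with zero-point energy at B3LYP-D3(BJ)/def2-SVP in the gas phase lowers the barrier, counted from the reactant at its lowest located minimum, by 2.6 kcal/mol.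

Now the enthalpy. I note a barrier of 22.4 kcal/mol in enthalpy above the reactant at its lowest located minimum at ωB97M-V/def2-TZVP//B3LYP-D3(BJ)/def2-SVP in the gas phase. Going from electronic energy to enthalpy at B3LYP-D3(BJ)/def2-SVP in the gas phase lowers the barrier, counted from the reactant at its lowest located minimum, by 2.0 kcal/mol.

Next comes the quantity that enters the rate constant of a step. The calculation places the step at a barrier of 20.9 kcal/mol in free energy (harmonic, 1 atm) above the reactant at its lowest located minimum at ωB97M-V/def2-TZVP//B3LYP-D3(BJ)/def2-SVP in the gas phase. Going from electronic energy to free energy (harmonic, 1 atm) at B3LYP-D3(BJ)/def2-SVP in the gas phase lowers the barrier, counted from the reactant at its lowest located minimum, by 3.5 kcal/mol.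

Now the low modes. I write down a barrier of 21.1 kcal/mol in free energy (low modes after Grimme, 1 atm) above the reactant at its lowest located minimum at ωB97M-V/def2-TZVP//B3LYP-D3(BJ)/def2-SVP in the gas phase. Going from electronic energy to free energy (low modes after Grimme, 1 atm) at B3LYP-D3(BJ)/def2-SVP in the gas phase lowers the barrier, counted from the reactant at its lowest located minimum, by 3.4 kcal/mol.

The standard state is my last choice here. The harmonic treatment comes to a barrier of 20.9 kcal/mol in free energy (harmonic, 1 M) above the reactant at its lowest located minimum at ωB97M-V/def2-TZVP//B3LYP-D3(BJ)/def2-SVP in the gas phase. Going from electronic energy to free energy (harmonic, 1 M) at B3LYP-D3(BJ)/def2-SVP in the gas phase lowers the barrier, counted from the reactant at its lowest located minimum, by 3.5 kcal/mol. The treatment of the low modes comes to a barrier of 21.1 kcal/mol in free energy (low modes after Grimme, 1 M) above the reactant at its lowest located minimum at ωB97M-V/def2-TZVP//B3LYP-D3(BJ)/def2-SVP in the gas phase. Going from electronic energy to free energy (low modes after Grimme, 1 M) at B3LYP-D3(BJ)/def2-SVP in the gas phase lowers the barrier, counted from the reactant at its lowest located minimum, by 3.4 kcal/mol.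

I go back to the bare electronic energy and swap the level. Keeping the structures of the saddle point and of the minima on both sides as B3LYP-D3(BJ)/def2-SVP gave them, the barrier in electronic energy above the reactant at its lowest located minimum in the gas phase is 24.2 kcal/mol at B3LYP-D3(BJ)/def2-SVP, 26.9 kcal/mol at M06-2X/6-31G(d), 27.4 kcal/mol at PBE0-D3(BJ)/def2-TZVP, 25.3 kcal/mol at ωB97X-D/6-311+G(d,p) and 24.4 kcal/mol at ωB97M-V/def2-TZVP.

I place the shifts one at a time. Going from B3LYP-D3(BJ)/def2-SVP to M06-2X/6-31G(d)//B3LYP-D3(BJ)/def2-SVP, in electronic energy in the gas phase, raises the barrier, counted from the reactant at its lowest located minimum, by 2.7 kcal/mol. Next, going from B3LYP-D3(BJ)/def2-SVP to PBE0-D3(BJ)/def2-TZVP//B3LYP-D3(BJ)/def2-SVP, in electronic energy in the gas phase, raises the barrier, counted from the reactant at its lowest located minimum, by 3.2 kcal/mol. Then, going from B3LYP-D3(BJ)/def2-SVP to ωB97X-D/6-311+G(d,p)//B3LYP-D3(BJ)/def2-SVP, in electronic energy in the gas phase, raises the barrier, counted from the reactant at its lowest located minimum, by 1.1 kcal/mol.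

Where does the step lead, once carbon monoxide has left the alpha-oxoketene behind?

The step has a reaction energy of 13.3 kcal/mol in electronic energy between the minima at the two ends of the path at B3LYP-D3(BJ)/def2-SVP in the gas phase.

The reaction shows a reaction energy of 7.5 kcal/mol in electronic energy between the minima at the two ends of the path at ωB97M-V/def2-TZVP//B3LYP-D3(BJ)/def2-SVP in the gas phase.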